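The forecaster was given the structures and the bonds that change, and it could see no calculated length or energy. The reaction as drawn is `[NH2+:8](CCC)[C@@]([O-:9])(c1cnc2c(cc(F)c(c2)N2CCNCC2)c1O)OCC(F)(F)F.c1cc[c:1]([nH:3]c1)=[O:2]>>Oc1c2c(cc(N3CCNCC3)c(c2)F)ncc1[C@@]([NH:8]CCC)([OH:9])OCC(F)(F)F.[c:1]1([OH:2])[n:3]cccc1`. On the left stand the substrate, `N1(c2c(cc3c(O)c(cnc3c2)[C@](OCC(F)(F)F)([O-:9])[NH2+:8]CCC)F)CCNCC1`, and the pyridone, `[c:1]1(cccc[nH:3]1)=[O:2]`. In the substrate N8 bears a positive formal charge and O9 a negative one, and both are bonded to one carbon. In the pyridone H3 sits on N3, and C1 carries O2. O9-H3 forms and H8-O2 forms, while N8-H8 breaks and N3-H3 breaks. The drawing shows a proton relay through 2-pyridone that turns a zwitterionic tetrahedral adduct into the neutral one.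

How high should the barrier be? The forecaster reasoned that the charge-separated substrate would be poorly stabilised in the gas phase. It expected the loss of that charge separation to release far more energy than the tautomerisation of the pyridone would cost. The step should therefore be strongly downhill. The two protons should have little distance to move. The forecaster expected a low barrier, and it expected zero-point effects to reduce it further.

Where should the two protons stand at the transition state? The forecaster reasoned that O9 would be the strongest base present. It expected H3 to move first and O9-H3 to be a stretched bond at the saddle point. The forecaster thought that O2 would be a good acceptor only once the pyridone had lost H3. It expected H8 to stay largely on N8, with a long H8-O2 distance.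

Now the energies. The source of both geometries and energies is the neural network potential OrbMol v2. Gas-phase free energy (298 K, 1 atm, low modes treated after Grimme) is meant, measured from the starting minimum; in that minimum the molecules lie together as a single complex. The two sides of the step come first: the computation returns a 0.6 kcal/mol reaction energy between the minima at either end, the products staying together as one complex. At this level and between these minima, the guess of a strongly downhill step did not hold. The step itself has a barrier of 4.1 kcal/mol. The blind guess of 2.5 kcal/mol for the barrier was 1.6 kcal/mol too low. The barrier is counted from a single arrangement and conformer of the partners, and a lower one is not ruled out.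

What do the two sides look like? The reactants have N8-H8 of length 1.04 Å at the path's reactant end and an N3-H3 distance of 1.04 Å at the reactant end. The products have an O9-H3 separation of 1.00 Å at the product end of the path and an H8-O2 distance of 1.00 Å at the path's product end.

What lies between these two pictures? The Wiberg bond orders were computed with GFN2-xTB. For the two bonds that break, the saddle point shows a bond order of 0.51 for N8-H8 at the saddle and a bond order of 0.42 for N3-H3. For the two bonds that form, it shows a bond order of 0.45 for O9-H3 and a bond order of 0.37 for H8-O2. In the pyridone ring, the computed structure shows a bond order of 1.32 for O2-C1.

The distances remain, and the nitrogen side comes first: N8-H8 at the saddle point, 1.23 Å, is shorter than N3-H3, 1.29 Å. On the side of the substrate's oxygen, the calculation locates H3 with an O9-H3 length of 1.19 Å in the transition state. The forecast of 1.20 Å for O9-H3 lay 0.01 Å too long.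

Now the other proton, at the oxygen of the pyridone. The saddle point places it with H8-O2 at 1.27 Å at the saddle point. The guess of 1.50 Å for H8-O2 lay 0.23 Å too long. The potential approximates ωB97M-V with def2-TZVPD. A fit to DFT on like steps lowered the energy of the saddle point by three tenths of a kcal/mol. Not drawn is a hydrogen bond at all three points, from a hydroxyl hydrogen of the substrate to O9.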